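`O=[C:1]1[O:4][CH2:8][CH:7]=[CH:3][C@H:2]1C(F)F>>O=[C:1]=[O:4].FC(F)/[CH:2]=[CH:3]\[CH:7]=[CH2:8]`

`O=[C:1]1[O:4][CH2:8][CH:7]=[CH:3][C@H:2]1c1ccccn1>>O=[C:1]=[O:4].c1ccc(/[CH:2]=[CH:3]\[CH:7]=[CH2:8])nc1`

Read from left to right, both reactions drawn here are of one class: each is a retro-hetero-Diels-Alder loss of carbon dioxide from a 3,6-dihydro-2-pyranone to a diene.

One group is swapped between the two starting lactones: the difluoromethyl member carries a difluoromethyl group on C2, and the 2-pyridyl member carries a 2-pyridyl ring there, joined through the ring carbon beside the pyridine nitrogen. The rest of the two molecules is drawn alike. Each has a six-membered ring made of C1, C2, C3, C7, C8 and O4. C1 is the lactone carbonyl carbon and is bonded to the ring oxygen O4, which is bonded to the methylene carbon C8. C7 and C3 share the ring's carbon-carbon double bond, and C2, a stereocentre with one hydrogen, closes the ring back to C1. In both reactions, C2-C1 and C8-O4 break, and no bond forms between atoms that were apart. C2-C3 rises to a double bond, C7-C8 rises to a double bond, O4-C1 rises to a double bond, and C3-C7 drops to a single bond. The changed group therefore sits directly on a reacting atom, C2, which loses its bond to C1. C1 leaves with both its oxygens as carbon dioxide. The other product is an open-chain diene running from C2 through C3 and C7 to a methylene end at C8, with the changed group on C2 and drawn on the same side of the C2-C3 double bond as C7.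

All barriers here come from one level, B3LYP-D3(BJ)/def2-SVP, in the gas phase; no structure is optimised anew for the other kind of energy: geometries and harmonic frequencies are those of B3LYP-D3(BJ)/def2-SVP; a gap is called only where it is larger than 1.0 kcal/mol; the zero of both barriers is the reactant at its lowest located minimum; the free energies are for 298.15 K, each molecule taken as an ideal gas at 1 atm.

In electronic energy, the difluoromethyl member has a barrier of 47.8 kcal/mol and the 2-pyridyl member one of 40.4 kcal/mol; the 2-pyridyl member's is the lower by 7.4 kcal/mol.

The difluoromethyl member's barrier stands at 45.6 kcal/mol and the 2-pyridyl member's at 37.9 kcal/mol in free energy; the 2-pyridyl member's is the lower by 7.7 kcal/mol.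

Between electronic energy and free energy the two barriers move by -2.2 kcal/mol (the difluoromethyl member) and -2.5 kcal/mol (the 2-pyridyl member); with its sign, as the 2-pyridyl member's barrier less the difluoromethyl member's, the gap reads -7.4 kcal/mol and then -7.7 kcal/mol: a move of 0.3 kcal/mol.

Across 387 counted pairs of 306 reactions in this class, a gap moves by 0.5 kcal/mol in the median where a barrier moves by 2.1 kcal/mol (sizes alone), and by 1.1 kcal/mol or less in eight pairs of ten; of the 267 pairs whose gap is called in electronic energy, the order in free energy is the same in 242, the reverse in 1 and too close to call in 24; this pair is among those counted.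

For a further pair of this class, the gap in electronic energy carries over to free energy as it is, within 1.1 kcal/mol in eight cases of ten; a single barrier is another matter: its median move, 2.1 kcal/mol, is at least twice the gap's, 0.5 kcal/mol; these numbers leave aside how near the harmonic treatment comes to the truth.

Worked on this pair: a move of 0.3 kcal/mol, within the allowance of 1.1 kcal/mol; the order of the two holds, with the 2-pyridyl member the lower in electronic energy as in free energy.

How often such an estimate holds was counted on some computed cases of the class; for further cases it may hold less often.

Outside that comparison, on the same geometries, the more reliable ωB97M-V/def2-TZVP gives electronic barriers of 53.3 kcal/mol for the difluoromethyl member and 47.7 kcal/mol for the 2-pyridyl member.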